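Read as drawn, the nitrile oxide `[O-:5][N+:9]#[C:6]c1cccc(F)c1` carries a fluorophenyl ring on C6, which is joined to N9, and N9 in turn bears the formally negative O5. Its partner `C[C:8]1=[CH:7]C1` is a ring of three carbons whose double bond joins C8, which bears a methyl group, and C7, which bears a hydrogen. In the product `C[C@@:8]12C[C@@H:7]1[O:5][N:9]=[C:6]2c1cccc(F)c1` the bond C6-C8 forms and the bond O5-C7 forms, so a ring of five atoms is fused to the ring of three. C8-C7 drops to a single bond, and C6-N9 drops from a triple to a double bond.

The forecaster reasoned that the double bond in the small ring would be unusually eager to become a single bond. It reasoned that this release should bring the barrier below that of a plain alkene, and that it should make the step give off more energy than such an alkene would. The forecaster assumed that the fluorophenyl group would neither speed nor slow the step to any great degree. It thought that the cost of bringing two molecules together would stay outside an electronic energy.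

On conventions, the level is ωB97M-V/def2-TZVP//B3LYP-D3(BJ)/def2-SVP in the gas phase and the energies are given in electronic energy, unless something else is named; a barrier is counted from the separated molecules. For the saddle point, where the reacting atoms form a ring of five, the calculation finds a barrier of 11.8 kcal/mol in electronic energy above the separated molecules at ωB97M-V/def2-TZVP//B3LYP-D3(BJ)/def2-SVP in the gas phase. The blind forecast of 8.0 kcal/mol for the barrier in electronic energy above the separated molecules at ωB97M-V/def2-TZVP//B3LYP-D3(BJ)/def2-SVP in the gas phase lies 3.8 kcal/mol under the calculated value. As to the energy of the whole step, the blind forecast of -60.0 kcal/mol for the reaction energy in electronic energy between the separate, relaxed molecules of the two sides at ωB97M-V/def2-TZVP//B3LYP-D3(BJ)/def2-SVP in the gas phase lies 12.9 kcal/mol over the calculated value.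

The same saddle point can be quoted in other kinds of energy. Zero-point energy is the vibrational energy that a molecule keeps even in its lowest state. Once it is included, going from electronic energy to electronic energy with zero-point energy at B3LYP-D3(BJ)/def2-SVP in the gas phase moves the barrier, counted from the separated molecules, by 0.8 kcal/mol, which counts as about the same. As for the enthalpy, going from electronic energy to enthalpy at B3LYP-D3(BJ)/def2-SVP in the gas phase moves the barrier, counted from the separated molecules, by 0.3 kcal/mol, which counts as about the same. The free energy is another matter: going from electronic energy to free energy (harmonic, 1 atm) at B3LYP-D3(BJ)/def2-SVP in the gas phase raises the barrier, counted from the separated molecules, by 13.3 kcal/mol. The corresponding value is a barrier of 25.2 kcal/mol in free energy (harmonic, 1 atm) above the separated molecules at ωB97M-V/def2-TZVP//B3LYP-D3(BJ)/def2-SVP in the gas phase. With the other treatment of the low modes the computed result is a barrier of 25.8 kcal/mol in free energy (low modes after Grimme, 1 atm) above the separated molecules at ωB97M-V/def2-TZVP//B3LYP-D3(BJ)/def2-SVP in the gas phase. A change of standard state with that same treatment leaves a barrier of 23.9 kcal/mol in free energy (low modes after Grimme, 1 M) above the separated molecules at ωB97M-V/def2-TZVP//B3LYP-D3(BJ)/def2-SVP in the gas phase.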